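`CC[S+:5]([CH2:3][CH3:2])[CH-:7]C#N`

Look with me at what sits around the sulfur of this ylide: S5 carries a formal positive charge and holds two ethyl groups, and its third neighbour, C7, carries a formal negative charge, one hydrogen and a cyano group. Here is the step as drawn: `CC[S+:5]([CH2:3][CH3:2])[CH-:7]C#N>>[CH2:2]=[CH2:3].CC[S:5][CH2:7]C#N`. As drawn, from left to right, this step is an alpha',beta elimination of a free sulfonium ylide over five centres, the ylide carbon taking the beta hydrogen, giving an alkene and a sulfide. Which molecules stand on each side? On the left you have one molecule, the ylide `CC[S+:5]([CH-:7]C#N)[CH2:3][CH3:2]`. On the right you have two: ethene, `[CH2:2]=[CH2:3]`, and the neutral sulfide `CC[S:5][CH2:7]C#N`, in which S5 is bonded to an ethyl group and to C7. Which bonds are gone? H2-C2 breaks, and C3-S5 breaks. Which bond is new? H2-C7 forms, giving C7 a second hydrogen. C2 is the methyl end of one ethyl group, and H2 is one of its three hydrogens; C3 is the methylene of that group, bonded to S5. In ethene, C2-C3 rises to a double bond. The geometries come from B3LYP-D3(BJ)/def2-SVP and stay the same at both levels; a reaction energy is the difference between the separate, relaxed molecules of the two sides; electronic energies in the gas phase are used throughout. This step's reaction energy reads -14.5 kcal/mol at B3LYP/def2-SVP and -8.7 kcal/mol at B3LYP-D3(BJ)/def2-SVP; the shift is +5.8 kcal/mol. Over 62 counted steps of this class, the same change of level shifts the reaction energy by +7.5 kcal/mol in the median, by +5.4 kcal/mol to +10.6 kcal/mol in eight of ten; this step is among those counted and lies inside that span. For a further step of this class, the estimate of the reaction energy at B3LYP-D3(BJ)/def2-SVP is the value at B3LYP/def2-SVP plus 7.5 kcal/mol, allowing 3.1 kcal/mol (how far that span reaches from its median); that margin is on the change of level alone. Applied to this step, the rule turns -14.5 kcal/mol into -7.0 kcal/mol (plus 7.5 kcal/mol), against -8.7 kcal/mol at B3LYP-D3(BJ)/def2-SVP, 1.7 kcal/mol away, inside the margin; taken over unchanged, the value at B3LYP/def2-SVP would lie 5.8 kcal/mol from the one at B3LYP-D3(BJ)/def2-SVP.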